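The bonds to be made and broken can be read from the labels of `C=N[N:6]=[CH2:5].N[CH:8](O)[CH3:9]>>N[C:8](O)=[CH2:9].C=N[NH:6][CH3:5]`. The steps of one class all share one pattern of changing bonds between the same elements; in this step a carbon-hydrogen bond forms, a hydrogen-nitrogen bond forms, two carbon-hydrogen bonds break, a carbon-carbon single bond becomes a double bond and a carbon-nitrogen double bond becomes a single bond; the members are steps that start from two molecules, taken from a public data set and computed anew. The class takes in which changing bonds share an atom and leaves out all else in a structure; in size the members go up to 9 non-hydrogen atoms. H9-C5 and H8-N6 have to be made, C9-H9 and C8-H8 have to be broken. The molecule that takes up both hydrogens is `C=N[N:6]=[CH2:5]`, an open chain of four non-hydrogen atoms with a methylene carbon double-bonded to a nitrogen at each end and a single bond between the two nitrogens. Its reacting end is C5, which bears two hydrogens, and N6, which bears none and is joined to the other nitrogen. The molecule that gives them up is `[CH3:9][CH:8](N)O`, in which C8 bears an amino group, a hydroxyl group, H8 and the methyl carbon C9, and H9 is one of the three hydrogens on C9. No atom of either molecule carries a formal charge. At the saddle point the reacting atoms C5, N6, H8, C8, C9 and H9 form a ring of six atoms. New in `[CH2:9]=[C:8](N)O` is the double bond C8-C9, which leaves C8 with its amino and hydroxyl groups and makes C9 a methylene end; new in `C=N[NH:6][CH3:5]` are the methyl group at C5, now bearing the former H9, and the former H8 on N6, with C5-N6 a single bond. Counted from the separated molecules: electronic energies, gas phase, geometries from B3LYP-D3(BJ)/def2-SVP throughout. +15.4 kcal/mol: by so much this step's barrier moves from B3LYP-D3(BJ)/def2-SVP, 43.4 kcal/mol, to ωB97M-V/def2-TZVP, 58.8 kcal/mol. Among the 54 steps of its class computed alike the median move is +9.5 kcal/mol; between +8.4 kcal/mol and +11.5 kcal/mol lie eight of ten: this step lies over the upper end of that span. What carries over to a next step computed alike is the barrier at B3LYP-D3(BJ)/def2-SVP plus the class's median, with an allowance of 2.0 kcal/mol, as an estimate of the barrier at ωB97M-V/def2-TZVP: it held in eight of ten or more of these steps. If nothing is added, this step's barrier at B3LYP-D3(BJ)/def2-SVP is 15.4 kcal/mol off the one at ωB97M-V/def2-TZVP; adding the median gives 52.9 kcal/mol and leaves 5.9 kcal/mol: outside the allowance. This step belongs to the 54 steps counted.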